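I start with the drawing: `C[C@@H]1[C@@H](CO)[C@H:6]2[CH:4]=[CH:1][C@@H:3]1[N:8]=[N:9]2>>C[C@@H]1[C@@H](CO)[CH:6]=[CH:4][CH:1]=[CH:3]1.[N:8]#[N:9]`. What sits where? C3 and C6 are the two bridgehead carbons. The ring neighbour of C3 carries a methyl group. The ring neighbour of C6 carries a hydroxymethyl group. C3 bears N8 and C6 bears N9. N8 and N9 are joined by a double bond, and that azo unit forms the bridge. C4 and C1 are joined by a double bond as well. The carbon ring of the drawn reactant has six atoms. Now the changes. Two bonds break, C3-N8 and N9-C6. N8 and N9 leave as dinitrogen, and N8-N9 rises to a triple bond. C3-C1 and C6-C4 rise to double bonds. C4-C1 drops to a single bond. That settles what has to happen.

As drawn, from left to right, this step is a retro-Diels-Alder loss of dinitrogen from the bridged adduct of an azine and an alkene or allene.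

What would one expect from these structures alone? One would expect a strongly downhill fragmentation. The forecaster reasoned that dinitrogen was a very stable molecule to lose. It reasoned that the diene would gain conjugation. The forecaster concluded that the saddle should sit early. The forecaster guessed a value for the barrier from the same stable leaving molecule. The forecaster thought that the substituents would break the symmetry. It mistakenly reasoned that the hydroxyl could lean toward N9 and weaken N9-C6, though in the drawn stereoisomer the hydroxymethyl group points away from the azo bridge. It expected N9-C6 to change before C3-N8. It expected one saddle with no intermediate, and thus a path in a single stage.

Now I walk the path. I need an energy scale here: what follows is electronic energy at B3LYP-D3(BJ)/def2-SVP in the gas phase, with each barrier counted from the minimum at the reactant end of the path, wherever nothing else is named. I also need a measure for the bonds: by bond order is meant the Wiberg bond order in the IAO basis.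

My eyes go to C3-N8 and N9-C6. 1% of the way along the stretch of the path in which the bonds change, the electronic energy at B3LYP-D3(BJ)/def2-SVP in the gas phase lies 1.1 kcal/mol above the minimum at the reactant end of the path; C3-N8 measures 1.57 Å (bond order 0.88), N9-C6 measures 1.58 Å (0.87).

Where does the transition state lie? The transition state is reached at 25% of the stretch of the path in which the bonds change. The blind forecast that the transition state would be early holds: early or late is judged here by the bond orders: on average the two breaking bonds have come 36% of their way at the transition state (early under 40%, late over 60%), which makes it early; the place on the way, in per cent of the stretch, is a second measure.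

How do the two breaking bonds compare at that saddle? At the transition state, N9-C6 and C3-N8 are about equally far along.

Do N9-C6 and C3-N8 change together or one after the other? The blind forecast that N9-C6 would change before C3-N8 along the path does not hold: along the path N9-C6 and C3-N8 change together.

How high is the climb? In the calculation it comes out as a barrier of 10.0 kcal/mol in electronic energy above the minimum at the reactant end of the path at ωB97M-V/def2-TZVP//B3LYP-D3(BJ)/def2-SVP in the gas phase. Next to it stands a barrier of 6.6 kcal/mol in electronic energy above the minimum at the reactant end of the path at B3LYP-D3(BJ)/def2-SVP in the gas phase. The blind forecast of 17.0 kcal/mol for the barrier in electronic energy above the minimum at the reactant end of the path at B3LYP-D3(BJ)/def2-SVP in the gas phase lies 10.4 kcal/mol over the calculated value.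

Now the shape of the path: the blind forecast that the path would run in one stage holds: the path runs in one stage.

I return to C3-N8 and N9-C6 once more. 95% of the way along the stretch of the path in which the bonds change, the electronic energy at B3LYP-D3(BJ)/def2-SVP in the gas phase lies 22.8 kcal/mol below the minimum at the reactant end of the path; C3-N8 measures 2.52 Å (bond order 0.05), N9-C6 measures 2.49 Å (0.06). The path goes on beyond the point at 95% of that stretch: the energy there is still 12.4 kcal/mol above the minimum at the product end of the path. The calculation gives a reaction energy that comes to -35.2 kcal/mol in electronic energy between the minima at the two ends of the path at B3LYP-D3(BJ)/def2-SVP in the gas phase.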